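What sits on the reacting atoms? In `C[CH2:6][B:9]1OCCO1` boron B9 carries the methylene carbon C6 of an ethyl group and two oxygens of a five-membered ring. In `C1CC1[C:3](=[O:8])[OH:2]` the carboxyl carbon C3 carries a cyclopropyl ring, the carbonyl oxygen O8 and the hydroxyl oxygen O2, and O2 bears the hydrogen H2.

What does the drawing ask of these atoms? The whole change is written `C[CH2:6][B:9]1OCCO1.C1CC1[C:3](=[O:8])[OH:2]>>C[CH3:6].C1CO[B:9]([O:8][C:3](C2CC2)=[O:2])O1`. B9-O8 forms and C6-H2 forms, while B9-C6 breaks and H2-O2 breaks. The reacting atoms form a ring of six atoms at the transition state. As drawn, from left to right, this step is a protonolysis of a carbon-boron bond by a carboxylic acid through a six-membered ring.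

What would one expect from these structures alone? The forecaster reasoned that a primary alkyl carbon would accept a proton poorly. It reasoned that the two ring oxygens would weaken the hold of boron on the carbonyl oxygen. The forecaster judged that the cyclopropyl ring would give the acid no help. The forecaster concluded that these features would push the barrier up. The forecaster reasoned that the gain from boron-oxygen over boron-carbon would outweigh what moving the hydrogen from oxygen to carbon should cost. The forecaster expected the step to release energy overall.

Where does the barrier land? The setting, unless another is named: electronic energy, ωB97M-V/def2-TZVP//B3LYP-D3(BJ)/def2-SVP, the gas phase, with a barrier measured from the separated molecules. The calculation arrives at a barrier of 24.0 kcal/mol at ωB97M-V/def2-TZVP//B3LYP-D3(BJ)/def2-SVP in the gas phase, in electronic energy, above the separated molecules. The blind forecast of 31.0 kcal/mol for the barrier in electronic energy above the separated molecules at ωB97M-V/def2-TZVP//B3LYP-D3(BJ)/def2-SVP in the gas phase came out 7.0 kcal/mol too high.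

Does the starting point matter? The two molecules can also set out from the complex they form at the reactant end of the path. Counted from there, the calculation has a barrier of 34.5 kcal/mol at ωB97M-V/def2-TZVP//B3LYP-D3(BJ)/def2-SVP in the gas phase, in electronic energy, above the complex of the two partners. How far apart do the two zeros lie at the level that supplied the geometries? Counted from the complex of the two partners the barrier in electronic energy at B3LYP-D3(BJ)/def2-SVP in the gas phase is 15.1 kcal/mol higher than counted from the separated molecules. Keep basis-set superposition in mind: with a double-zeta basis, partners that sit close use each other's basis functions, so the complex and the saddle point both come out a few kcal/mol too low relative to the separated molecules.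

What happens when the structures stay and the method changes? Keeping the structures of the saddle point and of the minima on both sides as B3LYP-D3(BJ)/def2-SVP gave them, the barrier in electronic energy above the separated molecules in the gas phase is 19.7 kcal/mol at B3LYP-D3(BJ)/def2-SVP, 24.6 kcal/mol at M06-2X/6-311+G(d,p), 23.6 kcal/mol at M06-2X/def2-TZVP, 21.0 kcal/mol at ωB97X-D/def2-SVP and 24.0 kcal/mol at ωB97M-V/def2-TZVP. Taken one by one, with B3LYP-D3(BJ)/def2-SVP as the reference, M06-2X/6-311+G(d,p)//B3LYP-D3(BJ)/def2-SVP gives a barrier, counted from the separated molecules, that is 4.9 kcal/mol higher, in electronic energy in the gas phase. Likewise, with B3LYP-D3(BJ)/def2-SVP as the reference, M06-2X/def2-TZVP//B3LYP-D3(BJ)/def2-SVP gives a barrier, counted from the separated molecules, that is 3.9 kcal/mol higher, in electronic energy in the gas phase. Next, with B3LYP-D3(BJ)/def2-SVP as the reference, ωB97X-D/def2-SVP//B3LYP-D3(BJ)/def2-SVP gives a barrier, counted from the separated molecules, that is 1.3 kcal/mol higher, in electronic energy in the gas phase.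

Where does the step lead? The path has a reaction energy of -11.2 kcal/mol at B3LYP-D3(BJ)/def2-SVP in the gas phase, in electronic energy, between the minima at the two ends of the path. The same path carries a reaction energy of -11.6 kcal/mol at ωB97M-V/def2-TZVP//B3LYP-D3(BJ)/def2-SVP in the gas phase, in electronic energy, between the minima at the two ends of the path. The step shows a reaction energy of -18.9 kcal/mol at ωB97M-V/def2-TZVP//B3LYP-D3(BJ)/def2-SVP in the gas phase, in electronic energy, between the separate, relaxed molecules of the two sides. The blind forecast of -14.0 kcal/mol for the reaction energy in electronic energy between the separate, relaxed molecules of the two sides at ωB97M-V/def2-TZVP//B3LYP-D3(BJ)/def2-SVP in the gas phase came out 4.9 kcal/mol too high.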